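`C[C@:5](C(F)(F)C(F)(F)F)([CH2:1][CH:6]=[CH2:9])[CH:4]=[CH2:3]>>C/[C:5](C(F)(F)C(F)(F)F)=[CH:4]\[CH2:3][CH2:9][CH:6]=[CH2:1]`

`COC[C@:5](C)([CH2:1][CH:6]=[CH2:9])[CH:4]=[CH2:3]>>COC/[C:5](C)=[CH:4]/[CH2:3][CH2:9][CH:6]=[CH2:1]`

The two reactions drawn here belong to one class: read from left to right, each is a Cope rearrangement.

The two structures differ at one position: C5 carries a pentafluoroethyl group in the pentafluoroethyl member and a methoxymethyl group in the methoxymethyl member. All other groups are common to both. Each reactant is an open-chain diene built around the quaternary carbon C5, which also bears a methyl group, a vinyl group made up of C4 and C3, and an allyl group made up of C1, C6 and C9. In both reactions, the terminal carbons C9 and C3 become joined as C9-C3 forms, and C1-C5 breaks, detaching the methylene carbon C1 from C5. The double bonds change place: C5-C4 rises to a double bond and C6-C1 rises to a double bond, while C9-C6 drops to a single bond and C4-C3 drops to a single bond. The varied group sits directly on C5, an atom that loses a bond, and it stays there: in each product, C5 is an alkene carbon bearing the methyl group and the varied group. Each product is again an open-chain diene, its two double bonds separated by the methylene carbons C3 and C9; one is a terminal vinyl group of C6 and C1, the other joins C4 and C5.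

The kind of energy and the level stay the same throughout: electronic energy, at B3LYP-D3(BJ)/def2-SVP; two barriers that lie 1.0 kcal/mol or less apart count as too close to call; no structure is optimised anew in the solvent model: the geometries are the gas-phase ones; the two barriers have the same kind of zero: the reactant at its lowest located minimum.

The pentafluoroethyl member's barrier stands at 27.7 kcal/mol and the methoxymethyl member's at 31.5 kcal/mol in the gas phase, a gap of 3.8 kcal/mol with the pentafluoroethyl member as the lower.

In a conductor-like polarizable continuum model of toluene one finds a barrier of 27.8 kcal/mol for the pentafluoroethyl member and of 31.5 kcal/mol for the methoxymethyl member; the pentafluoroethyl member's is the lower by 3.7 kcal/mol.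

Set against the gas phase, the conductor-like model of toluene moves the pentafluoroethyl member's barrier by +0.1 kcal/mol and the methoxymethyl member's by 0.0 kcal/mol; the methoxymethyl member's barrier less the pentafluoroethyl member's makes a gap of +3.8 kcal/mol before the change and of +3.7 kcal/mol after, a move of 0.1 kcal/mol.

Taking the counted pairs of the class together, 249 pairs of 192 reactions, barriers move by 0.1 kcal/mol in the median, gaps by 0.1 kcal/mol, each taken without its sign; in eight of ten pairs the gap moves by 0.3 kcal/mol at most; where the gap is called in the gas phase, in 150 pairs, the order holds in the conductor-like model of toluene in 146, turns in none and is too close to call in 4; the count takes in this pair too.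

As for a further pair of this class, the estimate of the gap in the conductor-like model of toluene is the gap in the gas phase, to within 0.3 kcal/mol in eight cases of ten; a barrier by itself moves by 0.1 kcal/mol in the median, no further than a gap (0.1 kcal/mol); how true the continuum model is lies outside these numbers.

This pair's own move of the gap, 0.1 kcal/mol, lies within the 0.3 kcal/mol that covers eight cases of ten; the pair's order holds: the pentafluoroethyl member has the lower barrier in the gas phase and in the conductor-like model of toluene.

How often such an estimate holds was counted on some computed cases of the class; for further cases it may hold less often.

Outside that comparison, on the same geometries, the more reliable ωB97M-V/def2-TZVP gives gas-phase barriers of 34.7 kcal/mol for the pentafluoroethyl member and 38.5 kcal/mol for the methoxymethyl member.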